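A: Here is our molecule: `O=C1N(Cc2cccs2)C(=O)[CH2:6][N:4]([C:7](=[O:1])[c:3]2[nH]c3ccccc3[cH:2]2)[CH2:5]1`.

B: I start at the far end, at the thiophene ring. Its carbon next to sulfur carries a methylene link, and that link runs to the imide nitrogen of a six-membered ring.

A: That nitrogen sits between two ring carbonyls. Each carbonyl leads on to a ring methylene, C5 on one side and C6 on the other. Both methylenes meet at N4, opposite the imide nitrogen.

B: N4 carries C7, which holds O1 and leads on to C3 of an indole. C3 sits in the five-membered ring of the indole, between its ring nitrogen and C2, and that ring is fused to a benzene ring.

A: No bond forms or breaks: this is a turn about the carbon-nitrogen bond of a tertiary amide.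

B: The moving part is C7-N4, with O1 and C3 on one end and C5 and C6 on the other. What does the drawing leave open?

A: Which ring methylene keeps company with O1 at each end? Does the axis stretch on the way up, and does N4 keep its shape? Does the indole stay put? How tall is the barrier, and do the two ends differ?

B: A neural network potential named OrbMol v2 provided geometries and energies.

A: Take the neighbours of O1 first. The side of O1 is held by C5 before the turn and by C6 after the turn. C5 and C6 are alike in the drawing, so any gap between the ends comes from the shape of the rest.

B: Follow the turn by its angles. The dihedral angle O1-C7-N4-C5 runs from about 0° before the turn to -61° in the transition structure and to about -140° after the turn. The torsion O1-C7-N4-C6 is about 140° before the turn, 61° in the transition structure and about 0° after the turn. At the saddle point C5 and C6 straddle the carbonyl plane and lean toward O1.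

A: Next come the axis and N4. C7-N4 is 1.38 Å before the turn, 1.44 Å in the transition structure and 1.38 Å after the turn. The sum of the three bond angles at N4 moves from 348° through about 330° at the saddle to 348°.

B: And the indole side? C7-C3 turns as well on the way. C7-C3 moves from 1.48 Å before the turn to 1.45 Å at the saddle point and to 1.48 Å after the turn. The twist about C7-C3 (zero when flat) goes from about 25° before the turn to about 0° in the transition structure and to about 25° after the turn.

A: Let us finish with the energies. The zero is the starting form, in gas-phase electronic energy, unless said otherwise.

B: The turn costs a 10.2 kcal/mol barrier in electronic energy.

A: The path was followed from one starting conformer.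

B: The same climb carries a barrier of 10.8 kcal/mol in free energy (298 K, one atmosphere, low modes treated after Grimme).

A: OrbMol v2 imitates ωB97M-V/def2-TZVPD.

B: The end lies at 0.0 kcal/mol in electronic energy against the start, which counts as level. The free energy of the step at 298 K comes to 0.0 kcal/mol.

A: Just one of the two paths over the top was computed.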